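Start with the groups you can read off the drawing, `C1CC(/[C:9](=[O+:8]/[O-:2])[CH:1]2CCC2)C1>>C1CC([C:9]([O:8][OH:2])=[C:1]2CCC2)C1`: on the left, C9 carries two cyclobutyl rings and a double bond to O8, and O8 carries O2 as the end oxygen. The step drawn here, read from left to right, is a 1,4-shift of a hydrogen from the syn alkyl group of a carbonyl oxide to its end oxygen. What is the molecule on the left? It is a carbonyl oxide, `[O-:2][O+:8]=[C:9](C1CCC1)[CH:1]1CCC1`, with a formal positive charge on O8 and a formal negative charge on O2. What sits at C1? It is a ring member of one cyclobutyl group, bonded to C9, to two ring methylene carbons and to H1, the one hydrogen it carries. O2 has O8 as its only neighbour. And on the right? The product, `[OH:2][O:8][C:9](=[C:1]1CCC1)C1CCC1`, is a neutral hydroperoxide: O2 ends in H1, and O8 links it to C9. Which bonds are new, and which are gone? The H1-O2 bond forms and the H1-C1 bond breaks, so H1 passes from C1 to O2. C1-C9 rises to a double bond and C9-O8 drops to a single bond. On the product side, C1 carries no hydrogen, and its ring joins C9 through that double bond.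

The two levels differ in how the energy is computed, not in the structures: the geometries are those of B3LYP-D3(BJ)/def2-SVP; electronic energies in the gas phase are used throughout; a reaction energy is the difference between the reactant and the product, each at its lowest located minimum. This step's reaction energy is -17.3 kcal/mol at M06-2X/def2-TZVP and -15.8 kcal/mol at ωB97M-V/def2-TZVP: the reaction energy shifts by +1.5 kcal/mol. Over 62 counted steps of this class, the median shift is +1.7 kcal/mol and eight of ten fall between +1.3 kcal/mol and +2.2 kcal/mol; this step is among those counted and lies inside that span. For a further step of this class, the reaction energy at ωB97M-V/def2-TZVP is estimated as the one at M06-2X/def2-TZVP plus 1.7 kcal/mol, with a margin of 0.5 kcal/mol (how far that span reaches from its median); such a margin covers the move from one level to the other and says nothing of the error left at the second. Worked on this step, -17.3 kcal/mol plus 1.7 kcal/mol makes -15.6 kcal/mol; the value computed at ωB97M-V/def2-TZVP is -15.8 kcal/mol; the difference, 0.2 kcal/mol, is inside the margin.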